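`C[Si](C)(C)[CH:1]=[N+:8]=[N-:6].FC(F)(F)[C:7]#[CH:3]`

The trimethylsilyl group sits directly on the reacting carbon C1, and the trifluoromethyl group sits directly on the reacting carbon C7: `C[Si](C)(C)[CH:1]=[N+:8]=[N-:6].FC(F)(F)[C:7]#[CH:3]>>C[Si](C)(C)[C@@H:1]1[N:8]=[N:6][CH:3]=[C:7]1C(F)(F)F`. As drawn, from left to right, this step is a 1,3-dipolar cycloaddition of a diazo compound to an alkyne.

On the left stands the diazo compound, a chain of C1, N8 and N6. C1 carries one hydrogen and the silicon of the trimethylsilyl group, and it is double-bonded to N8. N8 carries the formal plus charge, and the end atom N6 carries the formal minus charge. N8 and N6 are joined by a double bond as drawn. Beside it stands a terminal alkyne, with C7 and C3 sharing the triple bond. C3 bears one hydrogen, and C7 bears the trifluoromethyl group.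

Each end of the diazo chain meets one end of the triple bond. C1 bonds to C7, the alkyne carbon with the trifluoromethyl group, and N6 bonds to C3, the alkyne carbon with the hydrogen. The silicon-bearing carbon and the trifluoromethyl-bearing carbon thus end up as neighbours. Two bonds form, C1-C7 and N6-C3. C1-N8 drops to a single bond, and C7-C3 drops to a double bond. The N8-N6 link is drawn double on both sides of the arrow.

The product as drawn is a neutral ring of five atoms, three carbons and two nitrogens, and the formal charges are gone. C1 is now a ring stereocentre, drawn with one configuration, bearing its hydrogen and the trimethylsilyl group.

Both barriers count from the separated molecules, at B3LYP-D3(BJ)/def2-SVP in the gas phase, with geometries and harmonic frequencies of that level; in this class two molecules meet at the saddle point. The energy that vibrations keep at absolute zero, the zero-point energy, differs between starting point and saddle point: that difference is added. In electronic energy 5.3 kcal/mol, with zero-point energy 6.4 kcal/mol: this reaction's correction comes to +1.1 kcal/mol. 227 reactions counted for the class: a median correction of +0.8 kcal/mol, four in five between +0.5 kcal/mol and +1.2 kcal/mol. For a further reaction of the class: its electronic barrier plus 0.8 kcal/mol, margin 0.4 kcal/mol: enough in at least four of five counted reactions. Here: 6.1 kcal/mol by the sum, 6.4 kcal/mol by the calculation: 0.3 kcal/mol apart, inside the margin.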